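Note to self: one saddle point, many barriers. Reading `C=C/[CH:5]=[N+:8](/C)[O-:9].CC/[CH:6]=[CH:2]/C=O>>C=C[C@@H:5]1[N:8](C)[O:9][C@H:6](CC)[C@H:2]1C=O` as drawn, C5 carries a vinyl group and a double bond to N8, and N8 bears a methyl group and O9, with a formal plus on N8 and a formal minus on O9. On the other partner C2 carries a formyl group, C6 carries an ethyl group, and C2 and C6 share the double bond. In the product C5-C2 and O9-C6 are new bonds, while C5-N8 and C2-C6 each drop to a single bond. So two bonds form and a five-membered ring closes through C5, N8, O9, C6 and C2. The step drawn here, read from left to right, is a 1,3-dipolar cycloaddition of a nitrone to an alkene.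

From the structures alone, the forecaster reasoned that the vinyl group extended the conjugation of the dipole. That should raise its highest occupied orbital and ease the approach to the electron-poor alkene. Part of this conjugation should be given up at the transition state. The formyl group should stay conjugated with the reacting double bond up to that point and gain orbital contact with the nitrone. The ethyl group on C6 should cost little. For the reaction energy, the forecaster argued that trading two pi bonds for two sigma bonds would release energy. The charge separation of the nitrone should also disappear. Lost conjugation of the vinyl and formyl groups was thought to work against this.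

Now the climb itself. The saddle point is endo, with formyl as the reference group, and the reacting atoms form a ring of five atoms. Here the level is ωB97M-V/def2-TZVP//B3LYP-D3(BJ)/def2-SVP in the gas phase, energies are told in electronic energy and a barrier is measured from the separated molecules, save where something else is named. The calculation gives a barrier of 7.8 kcal/mol at ωB97M-V/def2-TZVP//B3LYP-D3(BJ)/def2-SVP in the gas phase, in electronic energy, above the separated molecules. On the height of that climb, the blind forecast of 14.0 kcal/mol for the barrier in electronic energy above the separated molecules at ωB97M-V/def2-TZVP//B3LYP-D3(BJ)/def2-SVP in the gas phase turned out 6.2 kcal/mol too high.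

Zero-point energy comes in first, for a barrier of 9.4 kcal/mol at ωB97M-V/def2-TZVP//B3LYP-D3(BJ)/def2-SVP in the gas phase, in electronic energy with zero-point energy, above the separated molecules. Enthalpy is next, with a barrier of 8.7 kcal/mol at ωB97M-V/def2-TZVP//B3LYP-D3(BJ)/def2-SVP in the gas phase, in enthalpy, above the separated molecules. Free energy brings a barrier of 22.7 kcal/mol at ωB97M-V/def2-TZVP//B3LYP-D3(BJ)/def2-SVP in the gas phase, in free energy (harmonic, 1 atm), above the separated molecules. Treating the low modes after Grimme leaves a barrier of 23.2 kcal/mol at ωB97M-V/def2-TZVP//B3LYP-D3(BJ)/def2-SVP in the gas phase, in free energy (low modes after Grimme, 1 atm), above the separated molecules. A standard state is the fixed reference concentration of each species at which a free energy is quoted, given as a pressure for a gas and as a molarity for a dissolved species. Moving to the molar state gives a barrier of 20.8 kcal/mol at ωB97M-V/def2-TZVP//B3LYP-D3(BJ)/def2-SVP in the gas phase, in free energy (harmonic, 1 M), above the separated molecules. With the Grimme low modes it is a barrier of 21.3 kcal/mol at ωB97M-V/def2-TZVP//B3LYP-D3(BJ)/def2-SVP in the gas phase, in free energy (low modes after Grimme, 1 M), above the separated molecules.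

The step ends with a reaction energy of -19.3 kcal/mol at ωB97M-V/def2-TZVP//B3LYP-D3(BJ)/def2-SVP in the gas phase, in electronic energy, between the minima at the two ends of the path. The path also shows a reaction energy of -8.9 kcal/mol at B3LYP-D3(BJ)/def2-SVP in the gas phase, in electronic energy, between the minima at the two ends of the path. The separated molecules yield a reaction energy of -27.7 kcal/mol at ωB97M-V/def2-TZVP//B3LYP-D3(BJ)/def2-SVP in the gas phase, in electronic energy, between the separate, relaxed molecules of the two sides. The blind forecast of -27.0 kcal/mol for the reaction energy in electronic energy between the separate, relaxed molecules of the two sides at ωB97M-V/def2-TZVP//B3LYP-D3(BJ)/def2-SVP in the gas phase turned out 0.7 kcal/mol too high, which counts as a hit.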